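Start with what sits around the reacting atoms in `C[C:9](C(C#N)C#N)([CH3:4])[N+:5](C)(C)[O-:1]>>C[C:9](C(C#N)C#N)=[CH2:4].C[N:5](C)[OH:1]`. The step drawn here, read from left to right, is a Cope elimination. The starting molecule, `C[C:9]([CH3:4])(C(C#N)C#N)[N+:5](C)(C)[O-:1]`, is an amine oxide. N5 carries a formal plus charge and bears two methyl groups, O1 and C9, while O1 carries a formal minus charge, and the two charges balance. C9 bears no hydrogen. Its four bonds go to N5, to a plain methyl group, to the methyl carbon C4, and to a dicyanomethyl group, which is one carbon holding one hydrogen and two cyano groups. H4 is one of the three hydrogens on C4. N5 and C4 are both joined to C9, so O1 stands on one neighbour of C9 and H4 on the other. In the step, two bonds break, H4-C4 and C9-N5. One new bond forms, H4-O1, and C4-C9 rises to a double bond. The step gives two neutral molecules. In the alkene `[CH2:4]=[C:9](C)C(C#N)C#N`, C4 is a methylene end, doubly bonded to C9. In the hydroxylamine `C[N:5](C)[OH:1]`, O1 bears the former H4, and neither O1 nor N5 has a formal charge. The two barriers are taken from the reactant at its lowest located minimum; one level serves throughout, B3LYP-D3(BJ)/def2-SVP, for geometries and harmonic frequencies too; free energies are for an ideal gas at 1 atm, 298.15 K; in this class one molecule passes through the saddle point. From electronic to Gibbs free energy a barrier adds three changes: zero-point energy, thermal enthalpy, and entropy times minus the temperature. In electronic energy the barrier is 19.0 kcal/mol, in free energy 14.7 kcal/mol: this step's correction comes to -4.3 kcal/mol. -0.7 kcal/mol is the entropy term by itself: translation and nearly all rotation of the single molecule carry through to the saddle point unchanged. With 86 of the class's steps counted the median correction is -4.5 kcal/mol; four in five range from -5.5 kcal/mol to -3.5 kcal/mol; the step told here lies inside that range. Expect a further step's barrier in free energy to be its electronic barrier less 4.5 kcal/mol, with a margin of 1.0 kcal/mol, as in at least four of five counted steps of the class. On this step the rule predicts 14.5 kcal/mol, the calculation finds 14.7 kcal/mol, 0.2 kcal/mol away, inside the margin. On the same geometries the more reliable ωB97M-V/def2-TZVP gives this step an electronic barrier of 27.7 kcal/mol.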